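Question: how high is the barrier of this step, and on what does the number depend?

In `CC/[CH:3]=[CH:9]/[CH:8]=[CH2:7].CC(=O)/[CH:5]=[CH:1]/Cl>>CC[C@@H:3]1[CH:9]=[CH:8][CH2:7][C@@H:1](Cl)[C@@H:5]1C(C)=O`, an ethyl group sits on C3, C7 is a methylene end, an acetyl group sits on C5 and a chlorine sits on C1.

As drawn, from left to right, this step is a Diels-Alder reaction.

C7-C1 and C3-C5 are the two new bonds, so a ring closes. C8-C9 rises to a double bond, and C9-C3, C7-C8 and C1-C5 each drop to a single bond. The transition state in question is endo, with the acetyl carbonyl group s-cis to the C1-C5 double bond and with the reacting atoms in a ring of six atoms.

The forecaster reasoned that the acetyl group would make C1 the electron-poor carbon. It reasoned that the ethyl group would push density towards C7 and that this match would lower the barrier. The forecaster argued that the new C3-C5 bond would bring the ethyl and acetyl groups into direct contact and would burden the transition state somewhat. For the reaction energy, the forecaster reasoned that turning two pi bonds into two sigma bonds would be strongly downhill. It reasoned that the adjacent substituents and the lost conjugation of the carbonyl would take some of that back.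

The level is ωB97M-V/def2-TZVP//B3LYP-D3(BJ)/def2-SVP in the gas phase, the energies are given in electronic energy and a barrier is counted from the separated molecules, unless something else is named. The calculation gives a 16.3 kcal/mol barrier at ωB97M-V/def2-TZVP//B3LYP-D3(BJ)/def2-SVP in the gas phase, in electronic energy, above the separated molecules. The blind forecast of 18.0 kcal/mol for the barrier in electronic energy above the separated molecules at ωB97M-V/def2-TZVP//B3LYP-D3(BJ)/def2-SVP in the gas phase turned out 1.7 kcal/mol too high, which counts as a hit.

A second starting point is the complex that the two partners form. The same saddle point then carries an 18.8 kcal/mol barrier at ωB97M-V/def2-TZVP//B3LYP-D3(BJ)/def2-SVP in the gas phase, in electronic energy, above the complex of the two partners. How far apart do the two zeros lie? Counted from the complex of the two partners the barrier in electronic energy at B3LYP-D3(BJ)/def2-SVP in the gas phase is 4.2 kcal/mol higher than counted from the separated molecules. One caution: in a basis of this size each partner borrows the other's basis functions once the two are close, which lowers the complex and the transition state by a few kcal/mol against the separated molecules (basis-set superposition).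

The next question is what happens to the barrier when the geometries stay and the method changes. The barrier in electronic energy above the separated molecules in the gas phase, always with the saddle point and the minima on both sides as optimised at B3LYP-D3(BJ)/def2-SVP, comes to 9.8 kcal/mol at B3LYP-D3(BJ)/def2-SVP, 13.2 kcal/mol at M06-2X/6-311+G(d,p), 14.2 kcal/mol at ωB97X-D/def2-SVP and 16.3 kcal/mol at ωB97M-V/def2-TZVP. Two of those values can also be read as shifts. For the first, set against B3LYP-D3(BJ)/def2-SVP, M06-2X/6-311+G(d,p)//B3LYP-D3(BJ)/def2-SVP raises the barrier, counted from the separated molecules, by 3.4 kcal/mol; both barriers are in electronic energy in the gas phase. For the second, set against B3LYP-D3(BJ)/def2-SVP, ωB97X-D/def2-SVP//B3LYP-D3(BJ)/def2-SVP raises the barrier, counted from the separated molecules, by 4.4 kcal/mol; both barriers are in electronic energy in the gas phase.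

Solvent comes last, and four continuum treatments are at hand. With the first of them, the barrier, counted from the separated molecules, moves by 0.1 kcal/mol on the way from the gas phase into a conductor-like polarizable continuum model of acetonitrile, at B3LYP-D3(BJ)/def2-SVP, in electronic energy: the two values count as about the same. With the second, the barrier, counted from the separated molecules, moves by 0.1 kcal/mol on the way from the gas phase into a conductor-like polarizable continuum model of toluene, at B3LYP-D3(BJ)/def2-SVP, in electronic energy: the two values count as about the same. With the third, the barrier, counted from the separated molecules, moves by 0.4 kcal/mol on the way from the gas phase into the SMD (solvation model based on density) continuum model of acetonitrile, at B3LYP-D3(BJ)/def2-SVP, in electronic energy: the two values count as about the same. With the fourth, the barrier, counted from the separated molecules, moves by 0.8 kcal/mol on the way from the gas phase into the SMD (solvation model based on density) continuum model of toluene, at B3LYP-D3(BJ)/def2-SVP, in electronic energy: the two values count as about the same.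

What remains is where the step leads. The step has a reaction energy of -44.4 kcal/mol at ωB97M-V/def2-TZVP//B3LYP-D3(BJ)/def2-SVP in the gas phase, in electronic energy, between the separate, relaxed molecules of the two sides. The blind forecast of -36.0 kcal/mol for the reaction energy in electronic energy between the separate, relaxed molecules of the two sides at ωB97M-V/def2-TZVP//B3LYP-D3(BJ)/def2-SVP in the gas phase turned out 8.4 kcal/mol too high. The path has a reaction energy of -40.0 kcal/mol at ωB97M-V/def2-TZVP//B3LYP-D3(BJ)/def2-SVP in the gas phase, in electronic energy, between the minima at the two ends of the path. The calculation also records a reaction energy of -36.6 kcal/mol at B3LYP-D3(BJ)/def2-SVP in the gas phase, in electronic energy, between the minima at the two ends of the path.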